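Let us begin with what the forecaster has in front of it: the structures, the bonds that change, the level and the medium. What it lacks is any number of the calculation, so it has no energy and no distance to lean on. Here is the step as drawn: `[c:9]1([O-:6])c(NC(=O)Nc2c(Br)cccc2)ccc(c1Cl)Cl.[CH3:1][Cl:8]>>c1(Cl)[c:9]([O:6][CH3:1])c(NC(Nc2c(Br)cccc2)=O)ccc1Cl.[Cl-:8]`. In kind, the step is a halide displacement at carbon by an aryloxide.

Let us read the drawing together. O6 carries the negative charge and is bonded to the ring carbon C9. That ring also bears two chlorines and a urea arm, and the far nitrogen of the urea carries a second ring with a bromine on it. C1 is a methyl carbon bonded to Cl8. O6-C1 forms and C1-Cl8 breaks, and in the products the ring oxygen carries the methyl group beside a free chloride.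

How far can one reason from that alone? The forecaster reasoned that this oxygen would be a weak nucleophile. It reasoned that the charge on O6 would be spread into the ring and drawn away by the two chlorine substituents. It thought the urea and bromoaryl unit would disperse that charge further. The forecaster argued that the stabilised anion would have to give up part of that stabilisation as the oxygen lone pair committed to C1. A simple phenoxide should sit lower, and the forecaster expected the barrier here to be raised above that mark. The forecaster pictured a roughly central transition state, with C1-Cl8 stretched beyond its normal length and O6-C1 longer than in the product ether.

Now we turn to the calculation. Both geometries and energies stem from a neural network potential, OrbMol v2. The measure is gas-phase free energy (Grimme's treatment of low modes, 298 K, 1 atm), from the complex of both partners, unless said otherwise.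

How high is the climb? We find a barrier of 23.3 kcal/mol. The blind guess of 24.0 kcal/mol for the barrier ended up 0.7 kcal/mol too high. The path was traced from one starting conformer.

Now we look at the saddle point itself. Around C1 the optimised structure shows an angle O6-C1-Cl8 of 177° at the saddle. How much bond is there on each side of that carbon? GFN2-xTB provided both the charges and the Wiberg bond orders. We find O6-C1 with a bond order of 0.47 in the transition structure and C1-Cl8 with a bond order of 0.39. On the ring side we have C9-O6 with a bond order of 1.23. As for charge, the substrate has given up charge at the saddle point, and the chloromethane has taken up charge at the transition state.

Now the distances, one bond at a time. For the forming bond we set two pictures side by side: O6-C1 at 1.43 Å at the product end of the path, and O6-C1 at 1.88 Å at the transition state. The guess of 1.94 Å for O6-C1 proved 0.06 Å too long. The breaking bond gets its two pictures too: C1-Cl8 at 1.80 Å at the reactant end, and C1-Cl8 at 2.37 Å at the saddle. The forecast of 2.14 Å for C1-Cl8 proved 0.23 Å too short. The potential mimics ωB97M-V/def2-TZVPD.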